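To the forecaster, the first thought was that a five-membered ring would have to fall apart into two fragments that both should sit high in energy. The reactant `C[C:3]1=[C:6](N)[C:7](=O)O[CH2:8]1` is a ring of four carbon atoms and one oxygen atom, in which C3 carries a methyl group, C6 carries an amino group, and C7 is the carbonyl carbon. The products are the three-membered ring `O=[C:7]1O[CH2:8]1` and the alkyne `C[C:3]#[C:6]N`. Between these pictures C8-C3 breaks, C7-C6 breaks, and C8-C7 forms as the new bond that makes the small ring. The reacting atoms C3, C6, C7 and C8 make up a ring of four atoms at the saddle point.

The forecaster reasoned that the reactant is held down in energy by delocalisation between the double bond, the carbonyl group and the amino group. It reasoned that the small ring with a carbonyl carbon in it would be costly, and that C3 and C6 would have to become linear carbon atoms and give up their link to the carbonyl group. The forecaster judged that donation from the amino group and the methyl group could not make up for these costs. Since the products should lie high above the reactant, the forecaster expected a transition state that looks like the products. It expected both breaking bonds to be stretched there. The forecaster thought that C7-C6 would be stretched less than C8-C3, since C7 must also take up the new bond and should stay near its partners, while C8 was expected to swing over toward C7. For the barrier, the forecaster expected a value above the cost of the reaction itself.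

Geometry comes before energy. For the saddle point the calculation gives C8-C7 at 1.60 Å and C8-C3 at 2.48 Å and C7-C6 at 1.58 Å at the transition state. The bond orders need a definition: by bond order is meant the Wiberg bond order in the IAO basis, by charge the IAO charge, at B3LYP-D3(BJ)/def2-SVP on the data set's geometries. On that scale the calculation gives a bond order of 0.11 for C8-C3 at the transition state and a bond order of 0.72 for C7-C6. The new bond shows a bond order of 0.70 for C8-C7, and the bond of the alkyne unit shows a bond order of 1.86 for C6-C3. On how far each breaking bond has come: C8-C3 has made 89% of its change in bond order, and C7-C6 has made 27% of its change in bond order. For the new bond, C8-C7 has made 74% of its change in bond order. Over the three, on average the three forming and breaking bonds stand at 63% of their change in bond order. The calculation also gives a synchronicity of 0.71 at the transition state.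

The energies need a convention: unless something else is named, an energy here is an electronic energy at B3LYP-D3/TZVP in the gas phase, and a barrier is counted from the reactant as the data set optimised it on its own. The energies are the RGD1 data set's own, at B3LYP-D3/TZVP; the set assigned the saddle point to this reaction with a trained classifier and reports no path followed from it at a DFT level; bond orders and charges are ours, at B3LYP-D3(BJ)/def2-SVP on the data set's geometries. For the fragmentation the calculation gives a reaction energy of 83.3 kcal/mol in electronic energy at B3LYP-D3/TZVP in the gas phase (between the molecules of the two sides, each as the data set optimised it on its own). The climb to the saddle point comes out as a 126.3 kcal/mol barrier in electronic energy at B3LYP-D3/TZVP in the gas phase (above the reactant as the data set optimised it on its own). For the back reaction the calculation gives a 43.0 kcal/mol reverse barrier in electronic energy at B3LYP-D3/TZVP in the gas phase (above the separate products, each as the data set optimised it on its own).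

The verdicts are taken guess by guess. On the look of the saddle point: the blind forecast that the transition state would be late holds: the transition state is late. On the bond between the methylene carbon and the methyl-bearing carbon: the blind forecast of 2.30 Å for C8-C3 at the transition state came out 0.18 Å too short. On the bond between the carbonyl carbon and the amino-bearing carbon: the forecast of 2.15 Å for C7-C6 came out 0.57 Å too long. On the height of the climb: the blind forecast of 68.0 kcal/mol for the barrier in electronic energy at B3LYP-D3/TZVP in the gas phase (above the reactant as the data set optimised it on its own) came out 58.3 kcal/mol too low.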